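The first thought on seeing `C[N+:7](=[CH2:8])[N-:9]C(=O)C(F)(F)F.COC[C:2]#[CH:4]>>COC[C:2]1=[CH:4][N:9](C(=O)C(F)(F)F)[N:7](C)[CH2:8]1` is of the atoms that must meet. As drawn, from left to right, this step is a 1,3-dipolar cycloaddition of an azomethine imine to an alkyne. Partner A is `[CH2:8]=[N+:7](C)[N-:9]C(=O)C(F)(F)F`, which bears N7, C8 and N9, and partner B is `[CH:4]#[C:2]COC`, which bears C2 and C4.

In partner A, N7 carries the methyl group and the formal positive charge, and C8 is a methylene end joined to N7 by a double bond. N9 carries the formal negative charge and the trifluoroacetyl group. In partner B, C2 bears the methoxymethyl group, and C4 is the terminal carbon of the triple bond. As drawn, two new bonds form, C8-C2 and N9-C4. C8-N7 drops to a single bond, and the link between C2 and C4 is a double bond in the product. The product holds a five-membered ring. Read around that ring, the atoms run N7, C8, C2, C4, N9 and back to N7. Each substituent stays on the atom that carried it in the partners.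

The forecaster reasoned that the open methylene end C8 would be electrophilic and would engage the triple bond first and most deeply. The forecaster argued that the trifluoroacetyl group should blunt the nucleophilicity of N9. The forecaster thought that the trifluoromethyl group would drain still more electron density from that end. The forecaster expected C8-C2 to be the more advanced of the two bonds at the transition state, and it expected N9-C4 to remain clearly longer. The forecaster judged that an unactivated alkyne and an acylated nitrogen should both restrain the reaction, and it expected the barrier to show that. The forecaster pictured both forming bonds still stretched and the ring already organised. The forecaster concluded that the transition state would stand in the middle of the path.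

What does the saddle point look like? The optimised structure has C8-C2 measuring 2.19 Å at the transition state. The forecast of 2.20 Å for C8-C2 turned out 0.01 Å too long, which counts as a hit. At the nitrogen end of the dipole, the same structure has N9-C4 measuring 2.30 Å. For this contact, the forecast of 2.45 Å for N9-C4 turned out 0.15 Å too long, which counts as a hit. The finished ring has C8-C2 measuring 1.51 Å at the product end of the path and N9-C4 measuring 1.41 Å.

The bonding comes next, and the charges are IAO charges and the bond orders are of Wiberg's kind, in the IAO basis, at B3LYP-D3(BJ)/def2-SVP. The two new contacts show C8-C2 with a bond order of 0.32 at the transition state and N9-C4 with a bond order of 0.25. The bonds present from the start show C8-N7 with a bond order of 1.43 and C2-C4 with a bond order of 2.52. How far has each new bond come? Here C8-C2 stands at 31% of its change in bond order, and N9-C4 stands at 22% of its change in bond order. On average the two forming bonds stand at 27% of their change in bond order, and the structure has a synchronicity of 0.83 at the transition state. The blind forecast that the transition state would be central does not hold: the transition state is early. Along the path the bonds change in one stage.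

Which orbitals face each other across the two partners? Partner A offers the HOMO of partner A at -6.8 eV at B3LYP-D3(BJ)/def2-SVP and the LUMO of partner A at -2.4 eV at B3LYP-D3(BJ)/def2-SVP. Partner B offers the HOMO of partner B at -7.4 eV at B3LYP-D3(BJ)/def2-SVP and the LUMO of partner B at 0.6 eV at B3LYP-D3(BJ)/def2-SVP. Paired across, the gap from the HOMO of partner A to the LUMO of partner B at B3LYP-D3(BJ)/def2-SVP, 7.3 eV, is larger than the gap from the HOMO of partner B to the LUMO of partner A at B3LYP-D3(BJ)/def2-SVP, 5.0 eV. On the two fragments at the saddle point, the calculation places a net charge of -0.01 e on partner A at the transition state and a net charge of 0.01 e on partner B at the transition state.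

What does reaching this geometry cost? The setting, unless another is named: electronic energy, ωB97M-V/def2-TZVP//B3LYP-D3(BJ)/def2-SVP, the gas phase, with a barrier measured from the complex of the two partners. The step as a whole comes with a reaction energy of -56.3 kcal/mol in electronic energy between the minima at the two ends of the path at ωB97M-V/def2-TZVP//B3LYP-D3(BJ)/def2-SVP in the gas phase. Split into the reshaping of each partner and their contact, the 13.8 kcal/mol of electronic energy to distort partner A, the 8.5 kcal/mol of electronic energy to distort partner B and the electronic interaction energy of -18.4 kcal/mol between them add up to the barrier of 3.9 kcal/mol in electronic energy above the separated molecules at B3LYP-D3(BJ)/def2-SVP in the gas phase. The climb from the complex comes out as a barrier of 14.3 kcal/mol in electronic energy above the complex of the two partners at ωB97M-V/def2-TZVP//B3LYP-D3(BJ)/def2-SVP in the gas phase. The blind forecast of 20.0 kcal/mol for the barrier in electronic energy above the complex of the two partners at ωB97M-V/def2-TZVP//B3LYP-D3(BJ)/def2-SVP in the gas phase turned out 5.7 kcal/mol too high.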